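How far has each of the two ring bonds to nitrogen travelled when this step crosses its saddle point, and what does the crossing cost? The step as drawn is `COCC[C:2]1(CCOC)[N:1]=[N:5][CH2:3][S:4]1>>COCC[C-:2](CCOC)[S+:4]=[CH2:3].[N:1]#[N:5]`. As drawn, from left to right, this step is a loss of dinitrogen from a 2,5-dihydro-1,3,4-thiadiazole to a reactive thiocarbonyl ylide, which goes on to a thiirane in the Barton-Kellogg olefination.

The reactant is a five-membered ring that holds one sulfur atom and two neighbouring nitrogen atoms joined by a double bond. In the labels of the drawing, S4 links C2 to C3. C3 is a methylene group, and C2 carries two identical methoxyethyl chains, in which the drawing changes no bond. Two bonds break: N1-C2 and C3-N5. In the product, N5-N1 is drawn as the triple bond of dinitrogen, C3-S4 rises to a double bond, and formal charges appear, negative on C2 and positive on S4. The drawing leaves several questions open. Do the two breaking bonds stretch to the same extent? Has one of them gone further than the other in bond order? Does negative charge gather on the carbons by the transition state?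

Lengths come first. The optimised reactant has C3-N5 at 1.47 Å at the reactant end of the path and N1-C2 at 1.49 Å. In the stretched ring, C3-N5 at the transition state, 1.98 Å, is shorter than N1-C2, 2.05 Å. Length is one measure of progress, and bond order is another: the bond orders are of Wiberg's kind, in the IAO basis and the charges are IAO charges, at B3LYP-D3(BJ)/def2-SVP. The transition state has a C3-N5 bond order of 0.50 at the transition state and an N1-C2 bond order of 0.45. Set against the two ends of the path, C3-N5 has made 51% of its change in bond order, and N1-C2 has made 55% of its change in bond order. N1-C2 and C3-N5 are about equally far along at the transition state, with a synchronicity of 0.96 at the transition state. For the atoms that stay bonded, the same structure has an N5-N1 bond order of 2.45 at the transition state, a C3-S4 bond order of 1.21 and a C2-S4 bond order of 1.17. The saddle point is central, and along the path the bonds change in one stage.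

Now the charge on the two carbons that part from nitrogen. The calculation places 0.03 e on C2 at the reactant end of the path and -0.09 e on C2 at the transition state. For the methylene carbon, the pair is -0.26 e on C3 at the reactant end of the path and -0.40 e on C3 at the transition state.

This discussion covers one step alone; what the thiocarbonyl ylide does next lies outside it. What, then, does reaching the transition state cost? Unless something else is named, an energy here is an electronic energy at ωB97M-V/def2-TZVP on geometries from B3LYP-D3(BJ)/def2-SVP in the gas phase and a barrier is counted from the minimum at the reactant end of the path. The calculation gives a barrier that comes to 31.2 kcal/mol in electronic energy above the minimum at the reactant end of the path at ωB97M-V/def2-TZVP//B3LYP-D3(BJ)/def2-SVP in the gas phase. And where does the step end? The computed path closes with a reaction energy that comes to 4.5 kcal/mol in electronic energy between the minima at the two ends of the path at ωB97M-V/def2-TZVP//B3LYP-D3(BJ)/def2-SVP in the gas phase.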